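Exam question: for the step `[H]/N=[CH:1]/[N:3](C)[CH:8]=O>>C[N:3]=[C:1]=N.O=[CH2:8]`, which bonds change between the named atoms, and how is the barrier of the step corrected? Answer: the reactant `[H]/N=[CH:1]/[N:3](C)[CH:8]=O` is a single open-chain molecule. N3 bears a methyl group and two carbon neighbours, C1 and C8. C8 is a formyl carbon, with a double bond to oxygen and a hydrogen of its own. C1 has a double bond to an imino nitrogen, which carries one hydrogen, and C1 also bears H1. A carbon-hydrogen bond forms, a carbon-hydrogen bond breaks, a carbon-nitrogen bond breaks and a carbon-nitrogen single bond becomes a double bond: this pattern the step shares with the other members of its class, steps that start from one molecule, all from two public data sets, all recomputed at one level. Of a structure only the changing bonds, and which of them have an atom in common, decide on membership; 10 non-hydrogen atoms is the largest member's size. In this step the carbon-hydrogen bond that forms is C8-H1 and the one that breaks is C1-H1. The carbon-nitrogen bond that breaks is N3-C8, and N3-C1 rises to a double bond. In the reactant the four reacting atoms are linked as the chain H1, C1, N3, C8, and the new bond C8-H1 joins the ends of that chain. At the saddle point C1, H1, C8 and N3 form a ring of four atoms. Two molecules result: formaldehyde `[CH2:8]=O`, in which C8 bears two hydrogens and its oxygen, and the carbodiimide `C[N:3]=[C:1]=N`, in which C1 bears no hydrogen and a double bond to each nitrogen, and N3 bears the methyl group and C1. One level throughout, B3LYP-D3(BJ)/def2-SVP, geometries and harmonic frequencies included; 298.15 K, an ideal gas at 1 atm; in this class one molecule passes through the saddle point; each barrier is taken from the minimum at the reactant end of the path. A free energy of activation holds more than the electronic barrier: the changes in zero-point energy and thermal enthalpy, and the entropy change times minus the temperature. In electronic energy the barrier is 83.2 kcal/mol, in free energy 77.0 kcal/mol: this step's correction comes to -6.2 kcal/mol. -1.1 kcal/mol is the entropy term by itself: translation and nearly all rotation of the single molecule carry through to the saddle point unchanged. 83 steps of the class are counted: their median correction is -3.5 kcal/mol, and four of five run from -5.1 kcal/mol to -2.4 kcal/mol; this step's correction lies under that range. The rule to carry over: electronic barrier less 3.5 kcal/mol gives the barrier in free energy, within 1.6 kcal/mol for at least four in five counted steps. The rule's answer for this step is 79.7 kcal/mol, the calculated barrier 77.0 kcal/mol; they part by 2.7 kcal/mol: outside the margin.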